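In `C[C@@H:6]1[S:1][CH:3]=[C:4]1C(=O)C(F)(F)F` the four-membered ring is made up of S1, C3, C4 and C6. C6 carries a methyl group and one hydrogen, C3 carries one hydrogen, and C4 carries a carbonyl group that ends in a trifluoromethyl group. S1 therefore sits between the two ring carbons C3 and C6, and the ring double bond joins C3 to C4. The step as drawn is `C[C@@H:6]1[S:1][CH:3]=[C:4]1C(=O)C(F)(F)F>>C/[CH:6]=[C:4](\C(=O)C(F)(F)F)[CH:3]=[S:1]`. As drawn, from left to right, this step is a four-electron ring opening of a 2H-thiete. One bond is drawn as breaking, S1-C6, and none as forming. In the drawing, C3-C4 drops to a single bond, S1-C3 rises to a double bond and C4-C6 rises to a double bond. In the open chain `C/[CH:6]=[C:4](/[CH:3]=[S:1])C(=O)C(F)(F)F`, S1 is a terminal atom on C3, while C4 holds the carbonyl group and is double-bonded to C6, which still carries the methyl group. By bond order is meant the Wiberg bond order in the IAO basis, by charge the IAO charge, at B3LYP-D3(BJ)/def2-SVP.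

How far has S1-C6 stretched at the saddle point? Have S1-C3, C3-C4 and C4-C6 moved with it, or does the path pass through an intermediate? How does charge shift between S1 and C6 as they part? How high is the climb, and where does the step end?

The optimised structures have S1-C6 measuring 1.90 Å at the reactant end of the path and S1-C6 measuring 2.53 Å at the transition state. The saddle point has S1-C6 with a bond order of 0.51, and S1-C6 stands at 53% of its change in bond order. Elsewhere in the ring, the same structure has S1-C3 with a bond order of 1.51, C4-C6 with a bond order of 1.24 and C3-C4 with a bond order of 1.40. On the position of this point along the path, the transition state is central, and the path runs in one stage.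

The sulfur atom of the parting pair comes first. The calculation assigns a charge of 0.17 e on S1 at the reactant end of the path and a charge of -0.02 e on S1 at the transition state. Its carbon partner has a charge of -0.12 e on C6 at the reactant end of the path and a charge of 0.04 e on C6 at the transition state.

What does it cost to reach this saddle point? Unless something else is named, barriers are counted from the minimum at the reactant end of the path and given in electronic energy, in the gas phase, at ωB97M-V/def2-TZVP//B3LYP-D3(BJ)/def2-SVP. One set of structures, the saddle point and the minima on both sides as optimised at B3LYP-D3(BJ)/def2-SVP, gives a barrier in electronic energy above the minimum at the reactant end of the path in the gas phase of 20.3 kcal/mol at B3LYP-D3(BJ)/def2-SVP, 26.7 kcal/mol at M06-2X/def2-TZVP, 25.9 kcal/mol at ωB97X-D/6-311+G(d,p), 27.0 kcal/mol at ωB97X-D/def2-TZVP and 26.5 kcal/mol at ωB97M-V/def2-TZVP. A continuum medium is the next thing to try on the same path. At B3LYP-D3(BJ)/def2-SVP, in electronic energy, the SMD (solvation model based on density) continuum model of acetonitrile in place of the gas phase moves the barrier, counted from the reactant at its lowest located minimum, by 1.0 kcal/mol: the two values count as about the same. The open chain, finally, lies at the far end of the path, and the ring opening has a reaction energy that comes to 6.2 kcal/mol in electronic energy between the minima at the two ends of the path at ωB97M-V/def2-TZVP//B3LYP-D3(BJ)/def2-SVP in the gas phase.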